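Which bonds have to be made and broken in `COC[C:5]#[N+:3][N-:2]/[CH:4]=[N:6]/C>>COC[c:5]1[n:6](C)[cH:4][n:2][n:3]1`?

The step drawn here, read from left to right, is a ring closure of an N-imidoyl nitrile imine to a 4H-1,2,4-triazole.

One bond forms, C5-N6, and none breaks. Beside it, C5-N3 is a triple bond in the reactant and a double bond in the product, C4-N6 drops to a single bond, and N2-C4 rises to a double bond.

What stands at these atoms in the reactant? It is an open chain with two formal charges: N3 carries the positive one and N2 the negative one. C5 bears the methoxymethyl group, N3 links it to N2, and N2 is bonded to C4, which bears one hydrogen. C4 is double-bonded to N6, and N6 bears a methyl group.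

What is new in the product? The C5-N6 bond closes a neutral five-membered ring, and N6 now bears three carbons: C4, C5 and its methyl carbon.

The geometries come from B3LYP-D3(BJ)/def2-SVP; the barriers, electronic energies in the gas phase, count from the reactant at its lowest located minimum. This step's barrier reads 6.8 kcal/mol at B3LYP-D3(BJ)/def2-SVP and 6.1 kcal/mol at B3LYP-D3(BJ)/def2-TZVP, a move by -0.7 kcal/mol. Of its class 33 steps are computed alike: for them that move has a median of -0.2 kcal/mol, and eight of ten lie between -0.5 kcal/mol and +0.1 kcal/mol: this step lies under the lower end of that span. In the median the class hardly moves, by -0.2 kcal/mol: what matters is the allowance; take the barrier at B3LYP-D3(BJ)/def2-SVP of a next step computed alike and add the median of its class; the barrier at B3LYP-D3(BJ)/def2-TZVP should lie within 0.3 kcal/mol of that: the sum lay that near in eight of ten or more of the steps counted. If nothing is added, this step's barrier at B3LYP-D3(BJ)/def2-SVP is 0.7 kcal/mol off the one at B3LYP-D3(BJ)/def2-TZVP; adding the median gives 6.6 kcal/mol and leaves 0.5 kcal/mol: outside the allowance. The 33 steps counted include this step.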